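At the reactant end of the path nothing has changed yet: there is one open-chain molecule, `CC(=O)[N-][N+]#Cc1ccccc1F`, and the step as drawn runs `C[C:3](=[O:5])[N-:6][N+:7]#[C:1]c1ccccc1F>>C[c:3]1[o:5][c:1](-c2ccccc2F)[n:7][n:6]1`.

As drawn, from left to right, this step is a ring closure of an N-acyl nitrile imine to a 1,3,4-oxadiazole.

Read the reactant from its left end. A methyl group sits on the carbonyl carbon C3, and O5 is the oxygen of that carbonyl. C3 is also bonded to N6, which carries the formal negative charge. N6 is bonded to N7, which carries the formal positive charge. N7 is joined to C1 by a bond drawn as triple. C1 carries an aryl ring directly: a benzene ring with one fluorine on the ortho carbon, the ring carbon next to the one attached to C1. The two formal charges cancel, so the molecule is neutral overall. The atoms O5, C3, N6, N7 and C1 make a chain of five, with O5 at one end and C1 at the other. None of the five carries a hydrogen.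

The product is `Cc1nnc(-c2ccccc2F)o1`. It contains a five-membered ring of two carbons, two nitrogens and one oxygen.

Going from one drawing to the other takes one new bond. C1-O5 forms, and it joins the two ends of the chain, so the ring closes. No bond breaks outright. Three bonds change in order. C3-O5 drops to a single bond, so O5 ends up bonded to two carbons. N6-C3 rises to a double bond in the drawn ring. C1-N7 drops to a double bond in that same drawing. The formal charges on N6 and N7 are gone in the product.

The groups at the reacting atoms stay where they are. The carbon of the new bond, C1, holds the fluorinated aryl ring and has N7 as its neighbour. The oxygen of the new bond, O5, has C3 as its neighbour, and C3 holds the methyl group. In the product C1 and C3 are the two ring carbons, with O5 between them on one side and N6 and N7 side by side on the other.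

Energies are electronic, at B3LYP-D3(BJ)/def2-SVP in the gas phase, counted from the minimum at the reactant end of the path; how far a bond has come means the share made of its change in Wiberg bond order between the path's two ends. 6.3 kcal/mol up to the saddle point, -30.7 kcal/mol from end to end of the path. At the saddle point C1-O5 measures 2.31 Å (bond order 0.21). The 97 steps of its class, computed alike, have a median of 16% for how far the forming bond has come at the saddle point, and eight of ten lie between 15% and 17%; here it is 17%: this step lies at the upper edge of that span, within a point of its end. Halved at the median of their reaction energies, -31.8 kcal/mol, these steps show a median of 16% at the saddle points of the more downhill half and of 16% in the other half: within a point of each other: in this class the two halves do not part; this step is of the less downhill half. Its class beside two others computed alike, in the order of their median reaction energies; each gives that median and the median of how far the bonds have come at the saddle points: 88 steps of the kind an allylboration of an aldehyde: -35.9 kcal/mol, 38%; this step's own class, 97 steps: -31.8 kcal/mol, 16%; 495 steps of the kind a cheletropic loss of sulfur dioxide from a 3-sulfolene to a diene: +1.0 kcal/mol, 54%. Eight of ten or more of the steps of this step's class keep within one point of its median; allow for as much on a next step of the class. On the same geometries the more reliable ωB97M-V/def2-TZVP gives this step a reaction energy of -39.7 kcal/mol. At ωB97M-V/def2-TZVP the median reaction energy for this step's class would be about -41 kcal/mol in place of -31.8 kcal/mol. At ωB97M-V/def2-TZVP the median reaction energy for the cheletropic loss of sulfur dioxide from a 3-sulfolene to a diene would be about +14 kcal/mol in place of +1.0 kcal/mol.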